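The ethoxy member: `c1ccc([C:6]#[N+:1][CH2-:8])cc1.CCOC[C:5]#[CH:3]>>CCOC[C:5]1=[CH:3][C:6](c2ccccc2)=[N:1][CH2:8]1`. The methoxymethyl member: `c1ccc([C:6]#[N+:1][CH2-:8])cc1.COCC[C:5]#[CH:3]>>COCC[C:5]1=[CH:3][C:6](c2ccccc2)=[N:1][CH2:8]1`. The two reactions drawn here belong to one class: read from left to right, each is a 1,3-dipolar cycloaddition of a nitrile ylide to an alkyne.

One group is swapped between the two drawings. In each alkyne a methylene is bonded to C5; the ethoxy member has an ethoxy group on that methylene, and the methoxymethyl member has a methoxymethyl group there. The swapped group sits one atom away from C5, which gains a bond. In the ethoxy member the oxygen is bonded directly to that methylene; in the methoxymethyl member a second methylene stands between them. Both alkynes are ethers, and they are isomers of each other.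

The other partner is the same molecule in both reactions: the nitrile ylide, with a phenyl ring on C6, a triple bond from C6 to the positively charged N1, and the negatively charged methylene carbon C8 on N1. Each alkyne ends in C3, which bears a hydrogen and is triple-bonded to C5.

In both members two new bonds form: C6-C3 and C8-C5. No bond breaks as drawn. C3-C5 drops to a double bond, and the carbon-nitrogen triple bond of the ylide ends up double as well.

Each product is a neutral five-membered ring with one nitrogen and two double bonds. The ring runs C5, C3, C6, N1, C8 and back to C5. The phenyl ring stays on C6, and the side chain stays on C5.

Every barrier below is an electronic energy at B3LYP-D3(BJ)/def2-SVP; the geometries come from the gas phase for both media; both members' barriers are counted from the separated molecules; gaps of 1.0 kcal/mol or less are left uncalled. In the gas phase the calculation gives 5.1 kcal/mol for the ethoxy member and 8.1 kcal/mol for the methoxymethyl member; the ethoxy member's is the lower by 3.0 kcal/mol. In a conductor-like polarizable continuum model of toluene the barrier is 5.6 kcal/mol for the ethoxy member and 8.9 kcal/mol for the methoxymethyl member, a gap of 3.3 kcal/mol with the ethoxy member as the lower. Set against the gas phase, the conductor-like model of toluene moves the ethoxy member's barrier by +0.5 kcal/mol and the methoxymethyl member's by +0.8 kcal/mol; the gap between the two, counted as the methoxymethyl member's barrier less the ethoxy member's, changes from +3.0 kcal/mol to +3.3 kcal/mol, by 0.3 kcal/mol. Taking the counted pairs of the class together, 136 pairs of 153 reactions, by size, the median move is 1.0 kcal/mol for a barrier and 0.3 kcal/mol for a gap, and eight gaps of ten move by 0.5 kcal/mol or less; among the 99 pairs with a called gap in the gas phase the order is the same in the conductor-like model of toluene for 94, the other way round for none and too close to call for 5; this pair is one of those counted. If a further pair of this class is in question, the gap in the gas phase stands for the gap in the conductor-like model of toluene, give or take 0.5 kcal/mol in eight cases of ten; the barriers themselves move at least twice as far: 1.0 kcal/mol in the median against 0.3 kcal/mol; none of these numbers says how accurate the continuum model is. This pair's own move of the gap, 0.3 kcal/mol, lies within the 0.5 kcal/mol of eight in ten; and the order stands: the lower barrier is the ethoxy member's in the gas phase and in the conductor-like model of toluene.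

How often such an estimate holds was counted on some computed cases of the class; for further cases it may hold less often.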